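`CO[C:3]([CH:8]=[CH2:5])=[CH2:1].C/[N:9]=[CH:4]/C1CC1`

Let us begin with the ring of six atoms in which the bonds change, C1, C3, C8, C5, N9 and C4, and write it out on the board for the methoxy member: `CO[C:3]([CH:8]=[CH2:5])=[CH2:1].C/[N:9]=[CH:4]/C1CC1>>CO[C:3]1=[CH:8][CH2:5][N:9](C)[C@@H:4](C2CC2)[CH2:1]1`. The bromo member differs in the one group on C3: `Br[C:3]([CH:8]=[CH2:5])=[CH2:1].C/[N:9]=[CH:4]/C1CC1>>C[N:9]1[CH2:5][CH:8]=[C:3](Br)[CH2:1][C@@H:4]1C1CC1`. The other molecule, `C/N=C/C1CC1`, is common to both.

We read the drawings around the ring. Two bonds form, C1-C4 and C5-N9. C1-C3 drops to a single bond, C3-C8 rises to a double bond, C8-C5 drops to a single bond, and C4-N9 drops to a single bond. C3 takes part in neither new bond, and it is bonded directly to C1, a carbon that gains a bond. The varied group therefore sits next to a reacting atom that gains a bond.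

What does swapping this one group do to the barrier? And what do we find at the transition state of each member, bond by bond?

We need a common footing for the energies: unless something else is named, an energy here is an electronic energy at ωB97M-V/def2-TZVP on geometries from B3LYP-D3(BJ)/def2-SVP in the gas phase and a barrier is counted from the separated molecules. Now the swap itself: going from the bromo member to the methoxy member raises the barrier in electronic energy above the separated molecules at ωB97M-V/def2-TZVP//B3LYP-D3(BJ)/def2-SVP in the gas phase by 3.4 kcal/mol, from 22.4 kcal/mol to 25.8 kcal/mol.

Next we turn to the transition states, and we fix what we mean when we talk about bonds: by bond order is meant the Wiberg bond order in the IAO basis, at B3LYP-D3(BJ)/def2-SVP. C1 is bonded to C3, and the next bond to ask about is C1-C4. Across the ring stands C5-N9, with C5 bonded to C8 and C8 bonded to C3. How do these two new bonds stand against each other in each member? At the transition state of the bromo member, C5-N9 is further along than C1-C4, and C5-N9 is further along than C1-C4 at the transition state of the methoxy member.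

Side by side on the board, the two members are about the same in the mean share of their change in bond order that the two forming bonds have made, the share of its change in bond order that C1-C4 has made, the share of its change in bond order that C5-N9 has made and the synchronicity, all at the transition state. How near to the starting molecules does the saddle point lie? The transition state is early in both members.

Where does the step end, at the ring products `COC1=CCN(C)[C@@H](C2CC2)C1` and `CN1CC=C(Br)C[C@@H]1C1CC1`? For these two, the reaction energy in electronic energy between the separate, relaxed molecules of the two sides at ωB97M-V/def2-TZVP//B3LYP-D3(BJ)/def2-SVP in the gas phase for the methoxy member, -33.0 kcal/mol, is higher than that for the bromo member, -34.5 kcal/mol.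

One last line goes on the board: the barrier in electronic energy above the separated molecules at B3LYP-D3(BJ)/def2-SVP in the gas phase for the methoxy member, 19.9 kcal/mol, is higher than that for the bromo member, 16.4 kcal/mol.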